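Start with the two partners as drawn. The azide `COC[N:4]=[N+:9]=[N-:2]` carries a methoxymethyl group on N4, while N2 at the other end of the chain has nothing attached. The alkene `CC[C:5](C)=[CH2:8]` has a methyl and an ethyl group on C5, and C8 is a plain methylene end. In the product `CC[C@:5]1(C)[N:4](COC)[N:9]=[N:2][CH2:8]1` the bonds N4-C5 and N2-C8 are new, and C5-C8 and N4-N9 each drop to a single bond. The reacting atoms N4, N9, N2, C8 and C5 form a ring of five atoms at the transition state, and C5 ends up with four non-hydrogen neighbours.

From the structures alone, the forecaster reasoned that the alkene has nothing on it to help the addition along. It thought that the two alkyl groups on C5 should help slightly on the electronic side, but that they would also get in the way of the methoxymethyl group as N4 comes in. The climb was therefore expected to sit somewhat above that of an alkene with one alkyl group. For the overall energy, the forecaster argued that two pi bonds are swapped for two sigma bonds, which should release energy. It expected the newly made quaternary carbon to take some of that release back.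

Before any number, the convention: energies are given in electronic energy at ωB97M-V/def2-TZVP//B3LYP-D3(BJ)/def2-SVP in the gas phase, unless something else is named, and a barrier is counted from the separated molecules. For this saddle point the calculation finds a barrier in electronic energy above the separated molecules at ωB97M-V/def2-TZVP//B3LYP-D3(BJ)/def2-SVP in the gas phase that comes to 20.8 kcal/mol. On the height of the climb, the blind forecast of 22.0 kcal/mol for the barrier in electronic energy above the separated molecules at ωB97M-V/def2-TZVP//B3LYP-D3(BJ)/def2-SVP in the gas phase was 1.2 kcal/mol too high, which counts as a hit. The product side comes with a reaction energy in electronic energy between the separate, relaxed molecules of the two sides at ωB97M-V/def2-TZVP//B3LYP-D3(BJ)/def2-SVP in the gas phase that comes to -32.2 kcal/mol. The blind forecast of -25.0 kcal/mol for the reaction energy in electronic energy between the separate, relaxed molecules of the two sides at ωB97M-V/def2-TZVP//B3LYP-D3(BJ)/def2-SVP in the gas phase was 7.2 kcal/mol too high.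

The same saddle point can be quoted in other kinds of energy. Zero-point energy is the vibrational energy that a molecule keeps even in its lowest state. Adding it, going from electronic energy to electronic energy with zero-point energy at B3LYP-D3(BJ)/def2-SVP in the gas phase moves the barrier, counted from the separated molecules, by 0.9 kcal/mol, which counts as about the same. For the next kind, going from electronic energy to enthalpy at B3LYP-D3(BJ)/def2-SVP in the gas phase moves the barrier, counted from the separated molecules, by 0.4 kcal/mol, which counts as about the same. The free energy is another matter: going from electronic energy to free energy (harmonic, 1 atm) at B3LYP-D3(BJ)/def2-SVP in the gas phase raises the barrier, counted from the separated molecules, by 13.6 kcal/mol. With the other treatment of the low modes, going from electronic energy to free energy (low modes after Grimme, 1 atm) at B3LYP-D3(BJ)/def2-SVP in the gas phase raises the barrier, counted from the separated molecules, by 14.2 kcal/mol. Changing the standard state as well leads to a barrier in free energy (low modes after Grimme, 1 M) above the separated molecules at ωB97M-V/def2-TZVP//B3LYP-D3(BJ)/def2-SVP in the gas phase that comes to 33.1 kcal/mol.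

Next, the method is varied while the structures stay as they are: on the geometries optimised at B3LYP-D3(BJ)/def2-SVP, the saddle point's and those of the minima on both sides, the barrier in electronic energy above the separated molecules in the gas phase comes to 13.7 kcal/mol at B3LYP-D3(BJ)/def2-SVP, 18.2 kcal/mol at PBE0-D3(BJ)/def2-TZVP, 22.5 kcal/mol at ωB97X-D/def2-TZVP and 20.8 kcal/mol at ωB97M-V/def2-TZVP. Taking the geometry's own method as reference, set against B3LYP-D3(BJ)/def2-SVP, PBE0-D3(BJ)/def2-TZVP//B3LYP-D3(BJ)/def2-SVP raises the barrier, counted from the separated molecules, by 4.5 kcal/mol, both in electronic energy in the gas phase. Likewise, set against B3LYP-D3(BJ)/def2-SVP, ωB97X-D/def2-TZVP//B3LYP-D3(BJ)/def2-SVP raises the barrier, counted from the separated molecules, by 8.8 kcal/mol, both in electronic energy in the gas phase. Finally the surroundings: going from the gas phase to a conductor-like polarizable continuum model of toluene at B3LYP-D3(BJ)/def2-SVP, in electronic energy, moves the barrier, counted from the separated molecules, by 0.6 kcal/mol, which counts as about the same.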